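In the reactant `N#Cc1cccc(/[CH:4]=[CH:7]/[CH2:9][O:2][C:3]#[N:6])c1` a cyanate group hangs by its oxygen O2 on the methylene carbon C9. C9 is joined to the alkene carbon C7, and the other alkene carbon, C4, bears a benzene ring with a cyano group in the meta position. In the product `N#Cc1cccc([C@@H:4]([N:6]=[C:3]=[O:2])[CH:7]=[CH2:9])c1` the same three carbons carry an isocyanate group on C4 and a terminal alkene at the other end. Reading one structure against the other, N6-C4 forms and O2-C9 breaks. C9-C7 rises to a double bond and C7-C4 drops to a single bond. C3-O2 rises to a double bond, while the triple bond N6-C3 becomes the nitrogen-carbon double bond of the isocyanate. At the transition state the reacting atoms form a ring of six atoms.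

From the structures alone, the forecaster reasoned that the cyanate group is a high-energy arrangement beside the isocyanate. It reasoned that the new carbon-nitrogen bond should be stronger than the carbon-oxygen bond given up, so a strong release of energy was expected. For the barrier, the forecaster thought that the transition state would come early on such a path. The forecaster argued that the aryl group on C4 would give up its conjugation with the alkene, but that it would stabilise positive character building on C4. The ring's cyano group was expected to weaken that help slightly. The forecaster inferred a climb that could be passed at low temperature.

A convention for the energies comes next: unless something else is named, an energy here is an electronic energy at ωB97M-V/def2-TZVP on geometries from B3LYP-D3(BJ)/def2-SVP in the gas phase, and a barrier is counted from the reactant at its lowest located minimum. The saddle point stands at a barrier of 18.4 kcal/mol in electronic energy above the reactant at its lowest located minimum at ωB97M-V/def2-TZVP//B3LYP-D3(BJ)/def2-SVP in the gas phase. On this height, the blind forecast of 22.0 kcal/mol for the barrier in electronic energy above the reactant at its lowest located minimum at ωB97M-V/def2-TZVP//B3LYP-D3(BJ)/def2-SVP in the gas phase lies 3.6 kcal/mol over the calculated value. The blind forecast of -20.0 kcal/mol for the reaction energy in electronic energy between the separate, relaxed molecules of the two sides at ωB97M-V/def2-TZVP//B3LYP-D3(BJ)/def2-SVP in the gas phase lies 4.3 kcal/mol over the calculated value.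

The same saddle point can be quoted in other kinds of energy. With the vibrations at rest included, going from electronic energy to electronic energy with zero-point energy at B3LYP-D3(BJ)/def2-SVP in the gas phase lowers the barrier, counted from the reactant at its lowest located minimum, by 1.3 kcal/mol. The enthalpy of activation is the difference in heat content between transition state and reactant, thermal contributions included. For this step, going from electronic energy to enthalpy at B3LYP-D3(BJ)/def2-SVP in the gas phase lowers the barrier, counted from the reactant at its lowest located minimum, by 1.7 kcal/mol. One kind onward, the calculation finds a barrier of 18.1 kcal/mol in free energy (harmonic, 1 atm) above the reactant at its lowest located minimum at ωB97M-V/def2-TZVP//B3LYP-D3(BJ)/def2-SVP in the gas phase. Treating the low modes after Grimme and changing the standard state leads to a barrier of 17.7 kcal/mol in free energy (low modes after Grimme, 1 M) above the reactant at its lowest located minimum at ωB97M-V/def2-TZVP//B3LYP-D3(BJ)/def2-SVP in the gas phase.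

The starting point of the count remains. Counted from the end of the path itself, the result is a barrier of 18.4 kcal/mol in electronic energy above the minimum at the reactant end of the path at ωB97M-V/def2-TZVP//B3LYP-D3(BJ)/def2-SVP in the gas phase.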